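Let us put the reaction on the board: `C[N+:5](=[CH2:2])[N-:9]C(=O)C(F)(F)F.CS[C:8]#[C:1]C>>CS[C:8]1=[C:1](C)[N:9](C(=O)C(F)(F)F)[N:5](C)[CH2:2]1`. We look at what sits on the reacting atoms. In the left-hand molecule, N9 carries the trifluoroacetyl group, N5 carries a methyl group, and C2 is a methylene end double-bonded to N5. On the alkyne, C8 carries the methylthio group and C1 carries a methyl group. The bonds C2-C8 and N9-C1 form, and C2-N5 drops to a single bond. The product as drawn holds a five-membered ring with a nitrogen-nitrogen bond in it. As drawn, from left to right, this step is a 1,3-dipolar cycloaddition of an azomethine imine to an alkyne.

How high a climb would one expect from the structures alone? The forecaster reasoned that the acyl group would make the dipole electrophilic at C2 and that the sulfur substituent would make the alkyne moderately electron-rich. That match should bring the barrier below that of an unactivated alkyne. The forecaster argued that both ends of the alkyne would have to be approached past a substituent. The forecaster thought that an alkyne would lack the easy distortion of an alkene. The forecaster judged that this regiochemistry would be electronically less than ideal and would raise the barrier a little. For the overall energy change, the forecaster reasoned that a triple bond and the delocalized pi system of the dipole would be traded for two new sigma bonds and a conjugated ring double bond. The forecaster expected the loss of charge separation to add to that gain.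

Now we want numbers. Energies are given in electronic energy at ωB97M-V/def2-TZVP//B3LYP-D3(BJ)/def2-SVP in the gas phase and a barrier is counted from the separated molecules, unless something else is named. For the climb to the saddle point, the calculation gives a barrier that comes to 13.5 kcal/mol in electronic energy above the separated molecules at ωB97M-V/def2-TZVP//B3LYP-D3(BJ)/def2-SVP in the gas phase. The blind forecast of 17.0 kcal/mol for the barrier in electronic energy above the separated molecules at ωB97M-V/def2-TZVP//B3LYP-D3(BJ)/def2-SVP in the gas phase lies 3.5 kcal/mol over the calculated value.

Where does the count start? The reactant end of the path is a minimum of its own, and from there we read a barrier that comes to 9.9 kcal/mol in electronic energy above the complex of the two partners at ωB97M-V/def2-TZVP//B3LYP-D3(BJ)/def2-SVP in the gas phase. The barrier in electronic energy at B3LYP-D3(BJ)/def2-SVP in the gas phase counted from the complex of the two partners and that counted from the separated molecules lie 0.6 kcal/mol apart, which counts as about the same. One caution: in a basis of this size each partner borrows the other's basis functions once the two are close, which lowers the complex and the transition state by a few kcal/mol against the separated molecules (basis-set superposition).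

Now we keep the geometries fixed and change the method. One set of structures, the saddle point and the minima on both sides as optimised at B3LYP-D3(BJ)/def2-SVP, gives a barrier in electronic energy above the separated molecules in the gas phase of 8.4 kcal/mol at B3LYP-D3(BJ)/def2-SVP, 13.2 kcal/mol at M06-2X/6-311+G(d,p), 15.3 kcal/mol at M06-2X/def2-TZVP, 15.7 kcal/mol at ωB97X-D/def2-TZVP and 13.5 kcal/mol at ωB97M-V/def2-TZVP. Let us take the shifts in turn. Set against B3LYP-D3(BJ)/def2-SVP, M06-2X/6-311+G(d,p)//B3LYP-D3(BJ)/def2-SVP raises the barrier, counted from the separated molecules, by 4.8 kcal/mol; both barriers are in electronic energy in the gas phase. Next, set against B3LYP-D3(BJ)/def2-SVP, M06-2X/def2-TZVP//B3LYP-D3(BJ)/def2-SVP raises the barrier, counted from the separated molecules, by 6.9 kcal/mol; both barriers are in electronic energy in the gas phase. Then, set against B3LYP-D3(BJ)/def2-SVP, ωB97X-D/def2-TZVP//B3LYP-D3(BJ)/def2-SVP raises the barrier, counted from the separated molecules, by 7.3 kcal/mol; both barriers are in electronic energy in the gas phase.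

The continuum media come at the end of this list. For acetonitrile, the barrier, counted from the separated molecules, rises by 3.4 kcal/mol on the way from the gas phase into a conductor-like polarizable continuum model of acetonitrile, at B3LYP-D3(BJ)/def2-SVP, in electronic energy, and the barrier, counted from the separated molecules, rises by 2.7 kcal/mol on the way from the gas phase into the SMD (solvation model based on density) continuum model of acetonitrile, at B3LYP-D3(BJ)/def2-SVP, in electronic energy. For toluene, the barrier, counted from the separated molecules, rises by 1.9 kcal/mol on the way from the gas phase into a conductor-like polarizable continuum model of toluene, at B3LYP-D3(BJ)/def2-SVP, in electronic energy, and the barrier, counted from the separated molecules, rises by 1.2 kcal/mol on the way from the gas phase into the SMD (solvation model based on density) continuum model of toluene, at B3LYP-D3(BJ)/def2-SVP, in electronic energy.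

Where does the step lead? The path ends with a -62.6 kcal/mol reaction energy in electronic energy between the minima at the two ends of the path at ωB97M-V/def2-TZVP//B3LYP-D3(BJ)/def2-SVP in the gas phase. It also shows a -61.2 kcal/mol reaction energy in electronic energy between the minima at the two ends of the path at B3LYP-D3(BJ)/def2-SVP in the gas phase. The calculation reports a -58.8 kcal/mol reaction energy in electronic energy between the separate, relaxed molecules of the two sides at ωB97M-V/def2-TZVP//B3LYP-D3(BJ)/def2-SVP in the gas phase. The blind forecast of -50.0 kcal/mol for the reaction energy in electronic energy between the separate, relaxed molecules of the two sides at ωB97M-V/def2-TZVP//B3LYP-D3(BJ)/def2-SVP in the gas phase lies 8.8 kcal/mol over the calculated value.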